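Three groups stand on the reacting atoms of the reaction as drawn, `C[n:5]1[n:2][c:8](-c2cccc(Cl)c2)[o:7][c:6]1=O>>C[N-:5][N+:2]#[C:8]c1cccc(Cl)c1.O=[C:6]=[O:7]`: a methyl group on N5, a phenyl ring with chlorine at a meta position on C8, and an exocyclic carbonyl oxygen on C6.

As drawn, from left to right, this step is a loss of carbon dioxide from a 1,3,4-oxadiazol-2(3H)-one to a nitrile imine.

The reactant, `C[n:5]1[n:2][c:8](-c2cccc(Cl)c2)[o:7][c:6]1=O`, is a five-membered ring closed through N5, N2, C8, O7 and C6, and it carries no formal charge. Each ring atom can be read off in turn. N5 is bonded to N2, to C6 and to the methyl carbon. N2 bears no substituent and has C8 and N5 as its two neighbours. C8 is bonded to N2, to O7 and to the chlorophenyl ring. O7 links C8 to C6, and C6 joins N5, O7 and the carbonyl oxygen.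

Two bonds break, C8-O7 and N5-C6. These two cuts divide the ring into a fragment of two ring atoms, C6 and O7, and a fragment of three, N5, N2 and C8. Neither the methyl group nor the chlorophenyl ring carries a bond that changes. C6-O7 rises to a double bond, and C6 leaves with O7 and the carbonyl oxygen as carbon dioxide, `O=C=O`. C8-N2 rises to a triple bond. The other product, `C[N-:5][N+:2]#[C:8]c1cccc(Cl)c1`, is an open chain in which N2 lies between C8 and N5, with a formal positive charge on N2 and a formal negative charge on N5.

The geometries come from B3LYP-D3(BJ)/def2-SVP; the barriers, electronic energies in the gas phase, count from the reactant at its lowest located minimum. 0.0 kcal/mol: by so much this step's barrier moves from B3LYP/def2-SVP, 55.4 kcal/mol, to B3LYP-D3(BJ)/def2-SVP, 55.4 kcal/mol. Among the 54 steps of its class computed alike the median move is +0.1 kcal/mol; between -0.1 kcal/mol and +0.2 kcal/mol lie eight of ten: this step lies inside that span. The class's median move, +0.1 kcal/mol, is small: what counts on a next step of this class computed alike is the allowance: the barrier at B3LYP/def2-SVP with the median added came within 0.2 kcal/mol of the barrier at B3LYP-D3(BJ)/def2-SVP in eight of ten or more of these steps. On this step itself 55.4 kcal/mol with the median added gives 55.5 kcal/mol, 0.1 kcal/mol from the 55.4 kcal/mol at B3LYP-D3(BJ)/def2-SVP: within that allowance; with nothing added the two barriers lie 0.0 kcal/mol apart; this step is one of the 54 steps counted.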